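The methoxycarbonyl member: `COC(=O)[N-:7]/[N+:1](C)=[N:6]/C.C[Se][CH:9]=[CH2:3]>>COC(=O)[N:7]1[N:1](C)[N:6](C)[CH2:3][C@H:9]1[Se]C`

The trifluoroacetyl member: `C/[N:6]=[N+:1](\C)[N-:7]C(=O)C(F)(F)F.C[Se][CH:9]=[CH2:3]>>C[Se][C@H:9]1[N:7](C(=O)C(F)(F)F)[N:1](C)[N:6](C)[CH2:3]1`

The pair shown is made of two reactions of a single class: from left to right as drawn, a 1,3-dipolar cycloaddition of an azimine to an alkene each time.

One swap separates the two: the group on N7 is a methoxycarbonyl group in the methoxycarbonyl member and a trifluoroacetyl group in the trifluoroacetyl member. Left-hand side, in each member: two separate molecules. One is the azimine, a chain of N7, N1 and N6, with a negative formal charge on N7, a positive formal charge on N1 and a double bond between N1 and N6. The other is the alkene, with its C3-C9 double bond and a methylseleno group on C9. Right-hand side, in each member: one molecule, a ring of five atoms, N7, N1, N6, C3 and C9, with both formal charges gone. Two bonds are new there, N6-C3 and N7-C9. N6-N1 drops to a single bond. C3-C9 drops to a single bond. No bond breaks as drawn.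

The changed group stands on N7 on both sides, with its carbonyl carbon bonded directly to that atom, and N7 is one of the atoms whose bonds change. On the right-hand side the group is next to C9 and N1, with N6 and C3 further off. The carbonyl carbon bears a methoxy group in the methoxycarbonyl member and a trifluoromethyl group in the trifluoroacetyl member, one atom further from N7.

The four reaction energies are electronic energies, computed for the gas phase; two reaction energies within 1.0 kcal/mol of each other are too close to call; otherwise the more negative one is named as the lower; the same structures, those optimised at B3LYP-D3(BJ)/def2-SVP, are used at both levels; a reaction energy is, for both members, the difference between the separate, relaxed molecules of the two sides, left-hand side subtracted from right-hand side.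

At B3LYP-D3(BJ)/def2-SVP, -46.2 kcal/mol is computed as the reaction energy of the methoxycarbonyl member, -49.6 kcal/mol as that of the trifluoroacetyl member: a difference of 3.4 kcal/mol, and the trifluoroacetyl member lies lower.

At B3LYP-D3(BJ)/def2-TZVP the methoxycarbonyl member shows a reaction energy of -36.8 kcal/mol, the trifluoroacetyl member one of -38.4 kcal/mol; the difference comes to 1.6 kcal/mol, and the lower value belongs to the trifluoroacetyl member.

Run the trifluoroacetyl member's reaction forwards and the methoxycarbonyl member's backwards, on paper: the energy of that exchange is the trifluoroacetyl member's reaction energy less the methoxycarbonyl member's.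

From B3LYP-D3(BJ)/def2-SVP to B3LYP-D3(BJ)/def2-TZVP, +9.4 kcal/mol is the shift of the methoxycarbonyl member's reaction energy and +11.2 kcal/mol that of the trifluoroacetyl member's: the difference goes from -3.4 kcal/mol to -1.6 kcal/mol, a change of 1.8 kcal/mol.

The count for this class covers 289 pairs built from 214 reactions: by size, reaction energies shift by 10.1 kcal/mol in the median and differences change by 0.6 kcal/mol; eight in ten differences change by no more than 1.4 kcal/mol; 224 pairs can be ranked at B3LYP-D3(BJ)/def2-SVP, and at B3LYP-D3(BJ)/def2-TZVP the ranking is unchanged in 201, reversed in 1 and lost, as too close, in 22; this pair was itself counted.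

Looking ahead to the next pair of this class, carry the difference at B3LYP-D3(BJ)/def2-SVP over unchanged; eight times out of ten the difference at B3LYP-D3(BJ)/def2-TZVP lies within 1.4 kcal/mol of that; in 201 of the 224 ranked pairs the lower member stays the same; for a single reaction energy the median shift is 10.1 kcal/mol, two times the difference's 0.6 kcal/mol or more; the counts compare one setting with the other and give no verdict on either level.

The rule, applied to this pair, misses by 1.8 kcal/mol, outside the 1.4 kcal/mol allowed; the ranking is the same both times: the trifluoroacetyl member lies lower at B3LYP-D3(BJ)/def2-SVP and at B3LYP-D3(BJ)/def2-TZVP.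

How often such an estimate holds was counted on some computed cases of the class; for further cases it may hold less often.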